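`N[C:5](=[CH2:6])/[C:4](O)=[CH:3]\O`

The ring in which the bonds change has four atoms: C3, C4, C5 and C6. In the open reactant `N[C:5](=[CH2:6])/[C:4](O)=[CH:3]\O` three of its four sides are already there. C3 is joined to C4 by a double bond, C4 to C5 by a single bond, and C5 to C6 by a double bond. C3 bears a hydroxyl group and a hydrogen, C4 a hydroxyl group, C5 the amino group, and C6 is a methylene end.

The product `N[C:5]1=[C:4](O)[C@@H:3](O)[CH2:6]1` is a cyclobutene. The fourth side, C3-C6, forms. C4-C3 drops to a single bond. C4-C5 rises to a double bond. C5-C6 drops to a single bond. C3 ends as a stereocentre with four different neighbours, and the amino and hydroxyl groups stay where they were.

Three things are open. How does the distance between C3 and C6 stand at chosen points of the path, and what does each point cost? Where on the path does the transition state lie? Do the four bonds change in one go or in separate stages?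

Two conventions come before any number. On the bonds, charges are IAO charges and bond orders are Wiberg bond orders in the IAO basis. On the energies, what follows is electronic energy at B3LYP-D3(BJ)/def2-SVP in the gas phase wherever nothing else is named, with each barrier counted from the minimum at the reactant end of the path.

The thing to look at in the molecule is the gap between the two chain ends, C3 and C6. The calculation gives a point on the reactant side: at 27% of the stretch of the path in which the bonds change the electronic energy at B3LYP-D3(BJ)/def2-SVP in the gas phase is 36.0 kcal/mol above the minimum at the reactant end of the path, with C3-C6 at 2.49 Å (bond order 0.23).

Where is the top of the path? According to the calculation, the transition state comes at 54% of the stretch of the path in which the bonds change. As a verdict on its place, judged by how far the bond changes have come, the transition state is central.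

How does the gap between the chain ends stand at that top? The calculation finds that at 54% of the stretch of the path in which the bonds change the electronic energy at B3LYP-D3(BJ)/def2-SVP in the gas phase is 46.6 kcal/mol above the minimum at the reactant end of the path, with C3-C6 at 2.23 Å (bond order 0.53). For the new bond itself, C3-C6 reaches half of its change at 52% of the stretch of the path in which the bonds change.

How high is the top, then, as a barrier? The calculation gives a 46.6 kcal/mol barrier in electronic energy above the minimum at the reactant end of the path at B3LYP-D3(BJ)/def2-SVP in the gas phase. On the same geometries a second method gives a 46.5 kcal/mol barrier in electronic energy above the minimum at the reactant end of the path at ωB97M-V/def2-TZVP//B3LYP-D3(BJ)/def2-SVP in the gas phase.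

Do the four bonds of the ring go through their changes in separate stages? The calculation finds that along the path the bonds change in one stage.

What remains is the product side, where the ring is to be looked at once more across C3 and C6. The calculation shows that at 100% of the stretch of the path in which the bonds change the electronic energy at B3LYP-D3(BJ)/def2-SVP in the gas phase is 21.5 kcal/mol above the minimum at the reactant end of the path, with C3-C6 at 1.72 Å (bond order 0.90).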